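Notes to self on a chain of two computed steps, structures first, energies afterwards.

The first structure as drawn is `OC1CC1`, with labels `[OH:10][CH:7]1[CH2:4][CH2:1]1`. It is a three-membered carbon ring made of C7, C4 and C1. C7 carries the hydroxyl group, oxygen O10 with H10 on it. C4 carries H4, the one ring hydrogen that gets a name in these notes. C1 is a plain methylene corner. Beside it stands `N=C=O`, with labels `[O:3]=[C:6]=[NH:2]`. C6 is in the middle, drawn with a double bond to O3 on one side and a double bond to N2 on the other, and N2 holds one hydrogen of its own.

What does the opening step change? In step 1 C6-H4 and N2-H10 form and H4-C4 and C7-C1 and H10-O10 break.

Setting the two sides next to each other makes this easy to read. In the reactants H4 sits on C4 and H10 sits on O10. In the products the former H4 sits on C6 and the former H10 sits on N2. Both named hydrogens belong to the ring alcohol on the reactant side and to the nitrogen-bearing molecule on the product side. With C7-C1 broken, the three-membered ring is gone and its three carbons make an open chain: C1, C4, C7.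

The product side is `C=CC=O` plus `NC=O`. The labelled drawings are `[O:10]=[CH:7][CH:4]=[CH2:1]` and `[NH2:2][CH:6]=[O:3]`. Read against the reactants, C4-C1 rises to a double bond and C7-O10 rises to a double bond, which gives a vinyl group on an aldehyde carbon. N2-C6 drops to a single bond, N2 holds two hydrogens, and C6 keeps its drawn double bond to O3.

At the saddle point the reacting atoms form a ring of eight atoms: C6, H4, C4, C1, C7, O10, H10, N2. How far apart are the changing pairs in that picture? The optimised geometry has lengths of 1.44 Å for C6-H4 and 1.44 Å for N2-H10 and 1.27 Å for H4-C4 and 2.10 Å for C7-C1 and 1.10 Å for H10-O10 at the saddle point of step 1.

A note on terms: by bond order is meant the Wiberg bond order in the IAO basis, by charge the IAO charge, at B3LYP-D3(BJ)/def2-SVP on the data set's geometries. How much bonding does each changing pair hold in that picture? For the two forming bonds the calculation finds a C6-H4 bond order of 0.34 at the saddle point of step 1 and an N2-H10 bond order of 0.34. The three breaking bonds come out with an H4-C4 bond order of 0.55, a C7-C1 bond order of 0.40 and an H10-O10 bond order of 0.54. The three bonds that only change order show a C4-C1 bond order of 1.23, a C7-O10 bond order of 1.39 and an N2-C6 bond order of 1.57.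

Our convention, and no finding, settles which of several like atoms carries a label into the next step; apart from that an atom keeps its label through the whole chain.

Now the second step. Its reactant side is what was just drawn, `[CH2:1]=[CH:4][CH:7]=[O:10]` and `[NH2:2][CH:6]=[O:3]`. In step 2 C6-C4 and O3-C7 form and C7-C4 breaks.

Side by side, as above. In the reactants C4 is bonded to the aldehyde carbon C7, and C6 and O3 are the two ends of the amide's drawn double bond. In the product C4 is bonded to C6, and C7 is bonded to O3. Read off the drawing, the pair C6 and O3 stands between C4 and C7 in the product. C6-O3 drops to a single bond.

The product is one molecule, `C=C[C@H](N)OC=O`, with labels `[NH2:2][C@H:6]([O:3][CH:7]=[O:10])[CH:4]=[CH2:1]`. C6 has four different neighbours there, the former H4, N2, O3 and C4, and it is drawn as a stereocentre. N2 is an amino group on C6. C7 holds one hydrogen, its double bond to O10 and a single bond to O3, which makes a formate ester group. The vinyl group of C4 and C1 is drawn with its double bond on both sides of this step.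

At the saddle point the reacting atoms form a ring of four atoms: C4, C7, O3, C6. Where do the three changing pairs stand in that picture? It shows lengths of 2.01 Å for C6-C4 and 1.58 Å for O3-C7 and 1.89 Å for C7-C4 at the saddle point of step 2. The forming bonds carry a C6-C4 bond order of 0.40 and an O3-C7 bond order of 0.64. Next to them stand a C7-C4 bond order of 0.50 and a C6-O3 bond order of 1.15.

From the first structure to the last, by the labels: C6-H4, N2-H10, C6-C4 and O3-C7 are there at the end and were not at the start; H4-C4, C7-C1, H10-O10 and C7-C4 were there at the start and are not at the end.

What does the energy profile of the whole chain look like?

What is given here are electronic energies, without zero-point or thermal corrections, at B3LYP-D3/TZVP in the gas phase, and a barrier counts from the side before its step, each molecule optimised on its own. The RGD1 data set reports no path followed from any of these saddle points at a DFT level: it tied each to its reaction by a trained classifier; the energies, at B3LYP-D3/TZVP, are the set's; the bond orders and charges, at B3LYP-D3(BJ)/def2-SVP on its geometries, are ours. This chain is our joining of separate entries of the data set: one entry's product side is the next entry's reactant side, and its energies in the two entries agree within 0.05 kcal/mol. Whether a molecule would take this road is not something that the numbers say. The profile in kcal/mol, heights counted from the starting molecules: step 1, a barrier of 54.6 to a saddle point at 54.6, products at -14.1; step 2, a barrier of 63.8 to a saddle point at 49.7, product at -16.2.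

On the barriers: the largest barrier, 63.8 kcal/mol, is step 2's, and no rise to a later saddle point is larger: judged by electronic energy, step 2 is the slowest step of this chain. Worth keeping apart in my head: the slowest step of this chain is not its highest point: step 2 has the largest barrier, and the highest point is the saddle point of step 1. For the closing side: the end of this chain lies 16.2 kcal/mol below the starting molecules. For the top of the profile: the highest point of this chain is the saddle point of step 1, 54.6 kcal/mol above the starting molecules. The bookkeeping for the second step: the products of step 1 lie 14.1 kcal/mol below the starting molecules; step 2's barrier is 63.8 kcal/mol; so its saddle point lies 49.7 kcal/mol above the starting molecules.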